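In `CCC(=O)[C:5]1=[CH:1][C@H:8]([SiH3:6])[CH:7]=[CH:3]1>>CCC(=O)[C:5]1=[CH:3][C@@H:7]([SiH3:6])[CH:8]=[CH:1]1` the bond Si6-C7 forms. The bond Si6-C8 breaks. As drawn, from left to right, this step is a [1,5]-sigmatropic shift of a silyl group around a cyclopentadiene ring.

What is the reactant? It is a cyclopentadiene whose carbon ring of five atoms reads C5, C1, C8, C7, C3 in order round the ring. Its two ring double bonds are C5-C1 and C7-C3. C8 is the one saturated ring carbon, and it bears the silyl group, attached through Si6, and one hydrogen.

What sits on the other reacting atoms? C5 bears the side chain, a propanoyl group joined through its carbonyl carbon, and it has no hydrogen. C1, C7 and C3 each bear one hydrogen. Si6 keeps its three hydrogens on both sides of the reaction as drawn.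

Where does the silicon atom go? C7 stands next to C8 in the ring, and Si6 passes to that neighbouring carbon. Each of the two carbons keeps its own hydrogen.

What happens to the ring bonds in the same step? C8-C1 rises to a double bond, C7-C3 drops to a single bond, C5-C1 drops to a single bond and C3-C5 rises to a double bond.

What, then, is the product? It is `CCC(=O)[C:5]1=[CH:3][C@@H:7]([SiH3:6])[CH:8]=[CH:1]1`, a cyclopentadiene in which C7 is the saturated ring carbon, bearing the silyl group and one hydrogen. Read without labels, the two structures have the same connectivity and differ in the configuration mark at the silyl-bearing carbon.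

Barriers from the reactant at its lowest located minimum, in electronic energy, in the gas phase, on geometries optimised at B3LYP-D3(BJ)/def2-SVP.

From B3LYP-D3(BJ)/def2-SVP to ωB97M-V/def2-TZVP this step's barrier goes from 13.3 kcal/mol to 11.8 kcal/mol: by -1.5 kcal/mol. Of its class 212 steps are computed alike: for them that move has a median of -1.7 kcal/mol, and eight of ten lie between -2.6 kcal/mol and -1.3 kcal/mol: this step lies inside that span. In eight of ten or more of these steps the class's median, added to the barrier at B3LYP-D3(BJ)/def2-SVP, gave the barrier at ωB97M-V/def2-TZVP to within 0.9 kcal/mol: on a next step of the class computed alike allow for that much. On this step itself 13.3 kcal/mol with the median added gives 11.6 kcal/mol, 0.2 kcal/mol from the 11.8 kcal/mol at ωB97M-V/def2-TZVP: within that allowance.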